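Structures up top, for later me. The cyclobutyl member: `c1ccc([C:1]2=[C:10](C3CCC3)[C:8](=[O:4])[C:5](=[O:7])[O:2]2)cc1>>[O+:7]#[C-:5].c1ccc([C:1](=[O:2])[C:10](C2CCC2)=[C:8]=[O:4])cc1`. The cyclopropyl member: `c1ccc([C:1]2=[C:10](C3CC3)[C:8](=[O:4])[C:5](=[O:7])[O:2]2)cc1>>[O+:7]#[C-:5].c1ccc([C:1](=[O:2])[C:10](C2CC2)=[C:8]=[O:4])cc1`. Each of the two reactions drawn here, read from left to right, is a loss of carbon monoxide from a furan-2,3-dione to an alpha-oxoketene.

Same in both: the core is a five-membered ring of one oxygen and four carbons, with a phenyl group on the ring. The labels are shared as well. O2 is the ring oxygen, bonded to C1 and C5. C1 carries the phenyl group and has a double bond to C10. C8 is a ketone carbon with O4 as its oxygen, and C5 is the neighbouring carbonyl carbon with O7 on it, so C5 sits between O2 and C8. Two bonds break, O2-C5 and C5-C8, and no new link forms between separate atoms. C5 and O7 leave as carbon monoxide, with C5-O7 rising to a triple bond, and the ring is open. In the remaining chain O2-C1 rises to a double bond, C8-C10 rises to a double bond, and C10-C1 drops to a single bond. That chain is the alpha-oxoketene: C1 is a ketone carbon bearing the phenyl group and O2, and C8 is the ketene carbon, double-bonded to C10 and O4.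

The one change is the group on C10, which stands in neither broken bond; C10 is bonded to C8, an end of C5-C8, and to C1, and the group stays on C10 in the alpha-oxoketene. The cyclobutyl group is a four-membered carbon ring, the cyclopropyl group a three-membered one.

The zero of both barriers is the reactant at its lowest located minimum; one set of geometries, from B3LYP-D3(BJ)/def2-SVP, serves both levels; no lower barrier is named where the two lie within 1.0 kcal/mol; the kind of energy and the medium stay the same throughout: electronic energy, in the gas phase. At B3LYP-D3(BJ)/def2-SVP the calculation gives 34.2 kcal/mol for the cyclobutyl member and 35.3 kcal/mol for the cyclopropyl member, a gap of 1.1 kcal/mol with the cyclobutyl member as the lower. The barriers at ωB97M-V/def2-TZVP are 32.2 kcal/mol for the cyclobutyl member and 33.1 kcal/mol for the cyclopropyl member: the two lie 0.9 kcal/mol apart, too close to call. The change from B3LYP-D3(BJ)/def2-SVP to ωB97M-V/def2-TZVP moves the cyclobutyl member's barrier by -2.0 kcal/mol and the cyclopropyl member's by -2.2 kcal/mol: the gap (the cyclopropyl member's barrier less the cyclobutyl member's) goes from +1.1 kcal/mol to +0.9 kcal/mol and so moves by 0.2 kcal/mol. Among 345 counted pairs that 238 reactions of the class form, a single barrier moves by a median of 0.7 kcal/mol, the gap of a pair by a median of 0.5 kcal/mol, signs left aside; eight of ten gaps keep within 1.9 kcal/mol; among the 196 pairs with a called gap at B3LYP-D3(BJ)/def2-SVP the order is the same at ωB97M-V/def2-TZVP for 171, the other way round for 2 and too close to call for 23; the count holds this pair too. Where a further pair of the class comes in, carry the gap over from B3LYP-D3(BJ)/def2-SVP to ωB97M-V/def2-TZVP unchanged and allow 1.9 kcal/mol, which covers eight cases of ten; the barriers themselves move somewhat further: 0.7 kcal/mol in the median against 0.5 kcal/mol, less than twice as far; how true either level is lies outside these numbers. For this pair the gap's move is 0.2 kcal/mol: within the 1.9 kcal/mol of eight in ten; the cyclobutyl member has the lower barrier at B3LYP-D3(BJ)/def2-SVP; at ωB97M-V/def2-TZVP the two are too close to call.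

How often such an estimate holds was counted on some computed cases of the class; for further cases it may hold less often.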